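`CC[n:2]1[n:1][c:9](COC)[o:6][c:8]1=O`

An ethyl group sits on N2 of the five-membered ring, and a methoxymethyl group sits on C9. C8 carries the carbonyl oxygen outside the ring and stands between N2 and O6, while C9 stands between O6 and N1. The reaction as drawn is `CC[n:2]1[n:1][c:9](COC)[o:6][c:8]1=O>>CC[N-:2][N+:1]#[C:9]COC.O=[C:8]=[O:6]`.

The step drawn here, read from left to right, is a loss of carbon dioxide from a 1,3,4-oxadiazol-2(3H)-one to a nitrile imine.

Which bonds have to go? Comparing the two sides, C9-O6 breaks and N2-C8 breaks. C8 departs with O6 and its carbonyl oxygen in the second product, and C8-O6 rises to a double bond, while N1-C9 rises to a triple bond in the first product. The open chain keeps the ethyl group on N2, which carries the formal negative charge, and the methoxymethyl group on C9. N1 carries the formal positive charge.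

Where do the structures of the path come from? The saddle point and the minima on both sides were optimised at B3LYP-D3(BJ)/def2-SVP, and every other level here is a single point on those structures. That leaves two open questions. How high is the barrier at each level, and how far does each number differ from the one at the geometry's own level?

Unless something else is named, an energy here is an electronic energy at B3LYP-D3(BJ)/def2-SVP in the gas phase and a barrier is counted from the reactant at its lowest located minimum. For this step, the calculation finds a barrier that comes to 52.4 kcal/mol in electronic energy above the reactant at its lowest located minimum at B3LYP-D3(BJ)/def2-SVP in the gas phase. A single point on the same structures yields a barrier that comes to 61.0 kcal/mol in electronic energy above the reactant at its lowest located minimum at M06-2X/6-31G(d)//B3LYP-D3(BJ)/def2-SVP in the gas phase. Next comes a barrier that comes to 58.4 kcal/mol in electronic energy above the reactant at its lowest located minimum at PBE0-D3(BJ)/def2-SVP//B3LYP-D3(BJ)/def2-SVP in the gas phase. The remaining single point yields a barrier that comes to 58.9 kcal/mol in electronic energy above the reactant at its lowest located minimum at ωB97M-V/def2-TZVP//B3LYP-D3(BJ)/def2-SVP in the gas phase.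

What separates the two sides of the reaction once the products have parted? The step carries a 46.2 kcal/mol reaction energy in electronic energy between the separate, relaxed molecules of the two sides at B3LYP-D3(BJ)/def2-SVP in the gas phase. The first single point yields a 54.5 kcal/mol reaction energy in electronic energy between the separate, relaxed molecules of the two sides at M06-2X/6-31G(d)//B3LYP-D3(BJ)/def2-SVP in the gas phase. Next comes a 54.6 kcal/mol reaction energy in electronic energy between the separate, relaxed molecules of the two sides at PBE0-D3(BJ)/def2-SVP//B3LYP-D3(BJ)/def2-SVP in the gas phase. The remaining single point yields a 50.2 kcal/mol reaction energy in electronic energy between the separate, relaxed molecules of the two sides at ωB97M-V/def2-TZVP//B3LYP-D3(BJ)/def2-SVP in the gas phase.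

How far does each barrier stand from the one at the geometry's own level, taking the levels in the same order? In electronic energy in the gas phase, the change from B3LYP-D3(BJ)/def2-SVP to M06-2X/6-31G(d)//B3LYP-D3(BJ)/def2-SVP raises the barrier, counted from the reactant at its lowest located minimum, by 8.6 kcal/mol. Next, in electronic energy in the gas phase, the change from B3LYP-D3(BJ)/def2-SVP to PBE0-D3(BJ)/def2-SVP//B3LYP-D3(BJ)/def2-SVP raises the barrier, counted from the reactant at its lowest located minimum, by 6.0 kcal/mol. Finally, in electronic energy in the gas phase, the change from B3LYP-D3(BJ)/def2-SVP to ωB97M-V/def2-TZVP//B3LYP-D3(BJ)/def2-SVP raises the barrier, counted from the reactant at its lowest located minimum, by 6.5 kcal/mol.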